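`Br[c:9]1o[cH:4][cH:8][cH:5]1.O=C/[CH:6]=[CH:3]/c1ccco1`

Notes to self on this step. The bromine sits on C9, right next to the ring oxygen of the furan, and C4, on the other side of that oxygen, carries a hydrogen. In the other molecule, C6 of the carbon-carbon double bond carries the formyl group, and C3 carries a second furan ring. Here is the step:

`Br[c:9]1o[cH:4][cH:8][cH:5]1.O=C/[CH:6]=[CH:3]/c1ccco1>>O=C[C@@H:6]1[C@@H:4]2O[C@@:9](Br)([CH:5]=[CH:8]2)[C@H:3]1c1ccco1`

The step drawn here, read from left to right, is a Diels-Alder reaction.

Reading the drawing atom by atom: C9-C3 forms and C4-C6 forms, so the bromine-bearing carbon bonds to the carbon with the furan ring, and the carbon beside the oxygen bonds to the carbon with the formyl group. C5-C8 rises to a double bond. C9-C5 and C8-C4 each drop to a single bond, and C3-C6 drops to a single bond too. The ring oxygen ends up as a bridge between C4 and C9, and C9 keeps its bromine. The second furan ring and the formyl group appear unchanged on the product side.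

The saddle point and the minima on both sides were optimised at B3LYP-D3(BJ)/def2-SVP, and every other level here is a single point on those structures. In the calculation the transition state is exo, with the formyl group s-cis to the reacting C3-C6 double bond, and the reacting atoms form a ring of six atoms at that saddle point.

Open questions for this one saddle point: how high is the barrier at each level? What sign does the reaction energy have at each level? How far does each barrier stand from the value at the level of the optimisation?

For the energies, unless something else is named, barriers are counted from the separated molecules and given in electronic energy, in the gas phase, at B3LYP-D3(BJ)/def2-SVP. The optimisation level itself arrives at a barrier of 18.3 kcal/mol above the separated molecules, in electronic energy at B3LYP-D3(BJ)/def2-SVP in the gas phase. Keeping the functional and changing the basis set gives a barrier of 23.1 kcal/mol above the separated molecules, in electronic energy at B3LYP-D3(BJ)/def2-TZVP//B3LYP-D3(BJ)/def2-SVP in the gas phase. With that basis set kept, a change of functional gives a barrier of 21.7 kcal/mol above the separated molecules, in electronic energy at M06-2X/def2-TZVP//B3LYP-D3(BJ)/def2-SVP in the gas phase. The remaining level in the set comes to a barrier of 18.4 kcal/mol above the separated molecules, in electronic energy at PBE0-D3(BJ)/def2-TZVP//B3LYP-D3(BJ)/def2-SVP in the gas phase.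

Now the reaction energies, in the same order of levels. The optimisation level has a -3.7 kcal/mol reaction energy between the separate, relaxed molecules of the two sides, in electronic energy at B3LYP-D3(BJ)/def2-SVP in the gas phase. The change of basis set brings a 2.0 kcal/mol reaction energy between the separate, relaxed molecules of the two sides, in electronic energy at B3LYP-D3(BJ)/def2-TZVP//B3LYP-D3(BJ)/def2-SVP in the gas phase. The change of functional brings a -5.1 kcal/mol reaction energy between the separate, relaxed molecules of the two sides, in electronic energy at M06-2X/def2-TZVP//B3LYP-D3(BJ)/def2-SVP in the gas phase. The remaining level has a -7.9 kcal/mol reaction energy between the separate, relaxed molecules of the two sides, in electronic energy at PBE0-D3(BJ)/def2-TZVP//B3LYP-D3(BJ)/def2-SVP in the gas phase.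

Back to the barrier, then, and the distance of each level from the optimisation level. Going from B3LYP-D3(BJ)/def2-SVP to B3LYP-D3(BJ)/def2-TZVP//B3LYP-D3(BJ)/def2-SVP, in electronic energy in the gas phase, raises the barrier, counted from the separated molecules, by 4.8 kcal/mol. For the next level in the order, going from B3LYP-D3(BJ)/def2-SVP to M06-2X/def2-TZVP//B3LYP-D3(BJ)/def2-SVP, in electronic energy in the gas phase, raises the barrier, counted from the separated molecules, by 3.4 kcal/mol. And for the remaining one, going from B3LYP-D3(BJ)/def2-SVP to PBE0-D3(BJ)/def2-TZVP//B3LYP-D3(BJ)/def2-SVP, in electronic energy in the gas phase, moves the barrier, counted from the separated molecules, by 0.1 kcal/mol: the two values count as about the same.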